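The question is which bonds change in the step `O=C1c2oc3c4C=CC(Oc4cc(O)c3c(=O)c2[C@]23CC=C(CO[C@]12O[C@@H](C3)[C@@:3]([O:4][C:8](C)=[O:9])(C)[CH2:6]CC=C(C)C)C)(C)C>>[OH:9][C:8](=[O:4])C.CC1(C)Oc2c(c3c(c(O)c2)c(=O)c2c(o3)C([C@@]34OCC(=CC[C@]32C[C@@H](/[C:3](C)=[CH:6]\CC=C(C)C)O4)C)=O)C=C1`, what its transition state looks like and how high its barrier is.

C3 carries a methyl group and the acetate oxygen O4, and it is bonded to C6 and to a ring carbon that bears one hydrogen and a ring oxygen. O4 links C3 to the acetyl carbon C8, which also bears a methyl group and the carbonyl oxygen O9. C6 is a methylene carbon: it carries H6, a second hydrogen and a chain that ends in an alkene with two methyl groups. One bond forms and two break: O9-H6 forms, while O4-C3 and C6-H6 break. In the drawn products C8-O9 turns into a single bond, C8-O4 becomes a double bond and C3-C6 becomes double. The reaction is a loss of acetic acid from an acetate.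

The forecaster pictured a tight ion pair at the transition state, with a carbocation-like C3 and a developing acetate unit. It reasoned that the substitution at C3 should stabilise this positive charge and should bring the barrier down. It expected the oxygen next to the ring carbon to offset some of that gain. It expected little extra help from C6, since the forming alkene would have no conjugation. The forecaster reasoned that simple tertiary acetates should give the right scale for the barrier. The forecaster thought ionisation at C3 would drive the step, so it expected H6 to be closer to C6 at the saddle. It expected C6-H6 to be stretched modestly and O9-H6 to be somewhat longer, with the proton in flight.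

For the two bonds that break, the optimised structures give O4-C3 at 1.46 Å at the path's start and C6-H6 measuring 1.09 Å at the path's reactant end. Across the forming and breaking bonds, the computed geometry then has an O9-H6 separation of 1.38 Å and O4-C3 at 2.10 Å and C6-H6 at 1.27 Å at the transition state. The forecast of 1.35 Å for O9-H6 was 0.03 Å too short. The guess of 1.27 Å for C6-H6 turned out right to the printed digit.

What do the bonds look like in electronic terms? GFN2-xTB provided the bond orders, of Wiberg's kind. Bond by bond, the computed structure has a bond order of 0.31 for O9-H6 at the saddle, a bond order of 0.50 for C6-H6 and a bond order of 0.26 for O4-C3. The acetate carbon and the C3-C6 link have a bond order of 1.42 for C8-O9, a bond order of 1.48 for C8-O4 and a bond order of 1.35 for C3-C6.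

How high does the barrier lie? The neural network potential OrbMol v2 supplied the structures and energies. The potential aims to copy ωB97M-V in def2-TZVPD. A small network taught on like steps at the potential's target DFT level adjusted the electronic energies and left the geometries unchanged. Values are gas-phase electronic energy, counted from the path's first minimum. The step requires a barrier that comes to 42.4 kcal/mol. The blind forecast of 40.0 kcal/mol for the barrier ended up 2.4 kcal/mol too low. On the product side stands a 4.1 kcal/mol reaction energy, between the minima at either end, the products lying together as one complex. The barrier belongs to a single starting conformer. Electronic energies contain no zero-point energy, and a hydrogen moves in this step.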